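In what two ways can `[CH2:2]=[N+:5]=[N-:3]` add across the triple bond of `[CH:9]#[C:6]C(OC)OC`, and what does the calculation say about the two transition states?

The bonds change in a ring of five atoms: C2, N5 and N3 of the three-atom chain, and C6 and C9 of the triple bond. The chain ends, C2 and N3, must each join one carbon of the triple bond. N5 stays in the middle of the chain on both paths and joins neither of those carbons. The two carbons are different: C6 carries the carbon with the two methoxy groups, and C9 carries a hydrogen. That leaves a fork with two orientations.

On the path named substituted carbon at carbon, C2-C6 forms and N3-C9 forms, as in `[CH2:2]=[N+:5]=[N-:3].COC(OC)[C:6]#[CH:9]>>COC(OC)[C:6]1=[CH:9][N:3]=[N:5][CH2:2]1`. On the path named substituted carbon at nitrogen, C2-C9 forms and N3-C6 forms, as in `[CH2:2]=[N+:5]=[N-:3].COC(OC)[C:6]#[CH:9]>>COC(OC)[C:6]1=[CH:9][CH2:2][N:5]=[N:3]1`. The two products hold the same ring atoms in a different order: in `COC(OC)[C:6]1=[CH:9][N:3]=[N:5][CH2:2]1` the substituted ring carbon C6 is joined to C2, and in `COC(OC)[C:6]1=[CH:9][CH2:2][N:5]=[N:3]1` it is joined to N3. In both, C2-N5 drops to a single bond, and C6-C9 is drawn double in place of triple.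

Three questions stay open. What do the new bonds look like at each transition state? How high is each barrier, and how do the two compare? What differs in the charges on C6 and C9?

The bond orders are of Wiberg's kind, in the IAO basis and the charges are IAO charges, at B3LYP-D3(BJ)/def2-SVP. Take the new bonds path by path. C2-C6 stands at 29% of its change in bond order at the transition state of the substituted carbon at carbon path, and N3-C9 stands at 21% of its change in bond order. C2-C9 stands at 31% of its change in bond order at the transition state of the substituted carbon at nitrogen path, and N3-C6 stands at 21% of its change in bond order. Read across both paths, the transition state is early in both paths.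

Now the energies. Here the level is ωB97M-V/def2-TZVP//B3LYP-D3(BJ)/def2-SVP in the gas phase, energies are told in electronic energy and a barrier is measured from the separated molecules, save where something else is named. Set side by side, the barrier in electronic energy above the separated molecules at ωB97M-V/def2-TZVP//B3LYP-D3(BJ)/def2-SVP in the gas phase on the substituted carbon at nitrogen path, 14.9 kcal/mol, and that on the substituted carbon at carbon path, 13.9 kcal/mol, are about the same. On the gap between them, the barrier in electronic energy above the separated molecules at ωB97M-V/def2-TZVP//B3LYP-D3(BJ)/def2-SVP in the gas phase of the substituted carbon at carbon path and that of the substituted carbon at nitrogen path lie 1.0 kcal/mol apart, which counts as about the same. For the fork as a whole, the substituted carbon at carbon path and the substituted carbon at nitrogen path lie too close to name a winner. Comparing the two products, the reaction energy in electronic energy between the separate, relaxed molecules of the two sides at ωB97M-V/def2-TZVP//B3LYP-D3(BJ)/def2-SVP in the gas phase on the substituted carbon at nitrogen path, -58.7 kcal/mol, and that on the substituted carbon at carbon path, -59.3 kcal/mol, are about the same.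

What of the charges at the two saddle points? The two paths are about the same in the charge on C2 and the charge on N3, all at the transition state. C6 and C9 swap partners between the paths. These are the charges to read next. One path shows a charge of -0.09 e on C6 at the transition state of the substituted carbon at carbon path and a charge of -0.25 e on C9. The other path has a charge of -0.09 e on C6 at the transition state of the substituted carbon at nitrogen path and a charge of -0.22 e on C9.

A last comparison takes the energies at the level of the geometries: the barrier in electronic energy above the separated molecules at B3LYP-D3(BJ)/def2-SVP in the gas phase on the substituted carbon at carbon path, 10.1 kcal/mol, is lower than that on the substituted carbon at nitrogen path, 11.5 kcal/mol.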